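What could the forecaster see, and what could it not? It saw the two structures, the bonds that change, the level and the medium, and it saw no number from the calculation. Partner A is `C[CH:5]=[C:1]=O`, which bears C1 and C5, and partner B is `CC[CH:6]=[O:2]`, which bears O2 and C6. C5-C6 and C1-O2 are the new bonds. The product as drawn carries a four-membered ring. A methyl group stands on C5 and an ethyl group on C6.

The forecaster reasoned that C1 would be strongly electrophilic and that O2 would be the natural nucleophile. The forecaster expected C1-O2 to be well on its way at the transition state, and it expected C5-C6 to remain long. The forecaster judged that neither substituent would be a strong activator. It thought an aldehyde without activation would be a poor partner in the absence of a catalyst, and it expected the two substituents to add to the cost. The forecaster concluded that the transition state would be central since one bond would be part formed and the other only started.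

What has to be known next is whether one saddle point connects the two sides. The path has a single stage, and the saddle point carries a single imaginary frequency of 390i cm-1. What does that motion move? Of the stretching of the two forming bonds in the imaginary mode, C5-C6 makes up 26%, and of the stretching of the two forming bonds in the imaginary mode, C1-O2 makes up 74%.

How long is the carbon-carbon bond on this path? The reference is C5-C6 measuring 1.54 Å at the product end of the path. The saddle point has C5-C6 measuring 2.41 Å at the transition state. The forecast of 2.25 Å for C5-C6 is 0.16 Å shorter than the calculated value. And the carbon-oxygen bond? Its reference is C1-O2 measuring 1.37 Å at the product end of the path, and the saddle point has C1-O2 measuring 1.71 Å at the transition state. The forecast of 1.75 Å for C1-O2 is 0.04 Å longer than the calculated value and counts as a hit.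

How much bonding do those lengths stand for? That takes bond orders. The charges are IAO charges and the bond orders are of Wiberg's kind, in the IAO basis, at B3LYP-D3(BJ)/def2-SVP. For the two new contacts, the saddle point has a bond order of 0.29 for C5-C6 at the transition state and a bond order of 0.51 for C1-O2. Of the two old multiple bonds, the same structure has a bond order of 1.38 for C5-C1 and a bond order of 1.42 for C6-O2. A bond order means something on the path only when it is set against both ends. C5-C6 has made 30% of its change in bond order, and C1-O2 has made 48% of its change in bond order. On average the two forming bonds stand at 39% of their change in bond order. The calculation adds a synchronicity of 0.77 at the transition state. Where, then, does the saddle point stand on the path? The blind forecast that the transition state would be central does not hold: the saddle point is early.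

Only now does energy come in. What does it cost to reach this structure, and what does the whole step give? Energies are given in electronic energy at ωB97M-V/def2-TZVP//B3LYP-D3(BJ)/def2-SVP in the gas phase, unless something else is named, and a barrier is counted from the separated molecules. For the step as a whole there is a reaction energy in electronic energy between the separate, relaxed molecules of the two sides at ωB97M-V/def2-TZVP//B3LYP-D3(BJ)/def2-SVP in the gas phase that comes to -34.4 kcal/mol. The barrier needs a close look, and the first question is what each partner pays to take its saddle-point shape, and what the contact between them returns. The 22.2 kcal/mol of electronic energy to distort partner A, the 7.0 kcal/mol of electronic energy to distort partner B and the electronic interaction energy of -9.9 kcal/mol between them add up to the barrier of 19.3 kcal/mol in electronic energy above the separated molecules at B3LYP-D3(BJ)/def2-SVP in the gas phase. The remaining check is whether the barrier depends on the method chosen. On the geometries optimised at B3LYP-D3(BJ)/def2-SVP, the saddle point's and those of the minima on both sides, the barrier in electronic energy above the separated molecules in the gas phase comes to 19.3 kcal/mol at B3LYP-D3(BJ)/def2-SVP, 21.9 kcal/mol at M06-2X/6-31G(d), 17.3 kcal/mol at PBE0-D3(BJ)/def2-SVP, 22.8 kcal/mol at ωB97X-D/def2-SVP and 23.1 kcal/mol at ωB97M-V/def2-TZVP. The blind forecast of 33.0 kcal/mol for the barrier in electronic energy above the separated molecules at ωB97M-V/def2-TZVP//B3LYP-D3(BJ)/def2-SVP in the gas phase lies 9.9 kcal/mol over the calculated value.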